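The bonds to be made and broken can be read from the labelled reaction `C[C:3](/[CH:7]=[C:4](/c1cccc(C#N)c1)[CH:1]=[CH2:2])=[C:9]=O>>C[C:3]1=[CH:7][C:4](c2cccc(C#N)c2)=[CH:1][CH2:2][C:9]1=O`. One bond forms, C9-C2, and no bond breaks. The rest of the change lies in the chain that runs between these two carbons. C3-C7 rises to a double bond, and C4-C1 rises to a double bond. C9-C3 drops to a single bond, C7-C4 drops to a single bond, and C1-C2 drops to a single bond.

The reactant `[CH2:2]=[CH:1]/[C:4](=[CH:7]\[C:3](C)=[C:9]=O)c1cccc(C#N)c1` is a ketene at one end of the chain and a terminal alkene at the other. C9 is the central ketene carbon, double-bonded to oxygen and to C3, and C3 carries the methyl group. C7 carries one hydrogen, C4 carries the cyanophenyl group, C1 carries one hydrogen, and C2 is the methylene end. As drawn, C3 and C1 stand on the same side of the double bond between C7 and C4, and these are the atoms that lead on to C9 and C2. Counting along the chain, three double bonds enter the step: C9-C3, C7-C4 and C1-C2. Two double bonds leave it, C3-C7 and C4-C1, along with the new single bond C9-C2. The carbon-oxygen double bond stays in place, and the ketene carbon C9 becomes the carbon of a ketone. No hydrogen moves: C2 has two hydrogens on both sides of the arrow, and C7 and C1 have one each. The methyl group stays on C3 and the cyanophenyl group stays on C4. The product `C[C:3]1=[CH:7][C:4](c2cccc(C#N)c2)=[CH:1][CH2:2][C:9]1=O` is a cyclohexadienone with a six-membered ring. In it, C2 is a methylene carbon joined to C1 and to the carbonyl carbon C9.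

Each number in a solvent rests on single points at the gas-phase geometries, in electronic energy at B3LYP-D3(BJ)/def2-SVP, and is set against the gas phase; the barrier is counted from the minimum at the reactant end of the path; up to 0.5 kcal/mol counts as about the same. In the calculation, this step has a barrier of 6.5 kcal/mol in the gas phase. In acetonitrile the conductor-like model lowers the barrier by 0.5 kcal/mol and SMD lowers it by 0.8 kcal/mol: the first counts as about the same as in the gas phase. In toluene the conductor-like model lowers the barrier by 0.3 kcal/mol and SMD lowers it by 0.5 kcal/mol: both count as about the same as in the gas phase. Between the two solvents in the conductor-like model the barrier differs by 0.2 kcal/mol, which counts as about the same. By charge is meant the IAO charge. The labelled atoms are, as drawn, the six carbons C9, C3, C7, C4, C1 and C2, and the bonds that change at them are C9-C2, which forms, and C3-C7, C4-C1, C9-C3, C7-C4 and C1-C2, which change between single and double. At the transition state the labelled atoms bear about as much charge, signs aside, as at the reactant end of the path. Of every 100 steps computed alike whose labelled atoms bear about as much charge, signs aside, at the transition state, acetonitrile in the conductor-like model lowers the barrier in 46, leaves it about the same in 36 and raises it in 18: this step is one of the 36 with about the same barrier; in SMD acetonitrile lowers this step's barrier.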